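The structures come first: `C(CC)[NH2+:6][C@]([C@@H](CC)Sc1nc(cc(Nc2nc(cs2)-c2ccc(Cl)cc2)n1)Cl)(OCC(F)(F)F)[O-:2].[O:8]=[c:1]1cccc[nH:7]1>>c1c(-c2csc(Nc3cc(nc(S[C@H](CC)[C@@]([NH:6]CCC)(OCC(F)(F)F)[OH:2])n3)Cl)n2)ccc(c1)Cl.c1c[n:7][c:1]([OH:8])cc1`. The forecaster reasoned that a charge-separated substrate would be very poorly stabilised. I keep that thought in mind and read the drawing. In the substrate N6 carries the positive charge and O2 the negative one. Both are bonded to the same carbon, which also bears the trifluoroethoxy oxygen and a carbon with the sulfur substituent. N6 holds H6. The pyridone has H7 on N7 and O8 double-bonded to C1. Now the changes. Two bonds form: O2-H7 and H6-O8. Two bonds break: N6-H6 and N7-H7. In the product O8-C1 becomes single. As drawn, the step is a proton relay via 2-pyridone that turns a zwitterionic tetrahedral adduct into the neutral form.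

Back to the forecast. The forecaster argued that O2 would be a strong base beside an acidic ammonium centre. It reasoned that neutralising these charges should make for a low barrier. It expected the only hindrance to be the small reorganisation that brings both protons into line. Zero-point loss in the stretching modes of the moving protons might shrink the free energy barrier further. The forecaster judged the alkoxide to be the strongest base present. It thought the N7-H7 bond fairly acidic. It expected H7 to sit mostly on O2 in the transition state, so O2-H7 should be short. It pictured anionic character on the pyridone at that point. That character should pull H6 from N6. The forecaster expected N6-H6 to be moderately stretched.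

I go to the calculation, one item at a time. Now to the energies: numbers mean gas-phase free energy (1 atm, 298 K, low modes treated after Grimme), counted from the minimum on the reactant side, where nothing else is named; in that minimum the molecules form one complex. The neural network potential OrbMol v2 yielded the energies and structures. I note a -3.9 kcal/mol reaction energy, from start to end of the path, the products lying together as one complex. For the climb the calculation gives a 1.1 kcal/mol barrier. The blind forecast of 2.5 kcal/mol for the barrier lies 1.4 kcal/mol over the calculated value. A single initial conformer underlies the barrier.

That settles the energy. Now the bonds, one by one. The Wiberg bond orders come from GFN2-xTB. In the reactant I read N6-H6 at 1.05 Å at the start of the path and N7-H7 at 1.05 Å at the start of the path. The saddle point shows an N7-H7 distance of 1.34 Å at the saddle point, with a bond order of 0.37 for N7-H7. On the pyridone oxygen I find an H6-O8 length of 1.45 Å at the saddle point, with a bond order of 0.22 for H6-O8. In the pyridone the calculation gives a bond order of 1.36 for O8-C1. In the product I read H6-O8 at 1.00 Å at the product end of the path and O2-H7 at 0.99 Å at the path's end.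

Two items remain, and both belong to the saddle point. I take the side of N6. There I read a bond order of 0.66 for N6-H6 in the transition state, with N6-H6 measuring 1.12 Å in the transition structure. The forecast of 1.20 Å for N6-H6 is 0.08 Å longer than the calculated value. That leaves the side of O2. The computed structure has a bond order of 0.49 for O2-H7, with an O2-H7 distance of 1.15 Å at the saddle point. On this length, the forecast of 1.15 Å for O2-H7 is exactly the calculated value. The potential aims to copy ωB97M-V/def2-TZVPD. A shift fitted to DFT on like steps lowered the energy of the saddle point by three tenths of a kcal/mol.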